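The dipole `C=C/[CH:3]=[N+:1](\C)[CH2-:7]` carries a vinyl group on C3 and a methyl group on N1, which bears the formal positive charge; C7 is a methylene end with the formal negative charge. Its partner, `C/[CH:6]=[CH:5]/CC#N`, has a methyl group on C6 and a cyanomethyl group on C5, one substituent on each carbon of the double bond. C3 and C7 differ, and so do C5 and C6, so the ends of the dipole can meet the ends of the double bond in two ways. Path 3 and path 4 join C3 to C5 and C7 to C6, as in `C=C/[CH:3]=[N+:1](\C)[CH2-:7].C/[CH:6]=[CH:5]/CC#N>>C=C[C@@H:3]1[N:1](C)[CH2:7][C@H:6](C)[C@H:5]1CC#N`. Path 2 and path 1 join C3 to C6 and C7 to C5, as in `C=C/[CH:3]=[N+:1](\C)[CH2-:7].C/[CH:6]=[CH:5]/CC#N>>C=C[C@H:3]1[N:1](C)[CH2:7][C@@H:5](CC#N)[C@@H:6]1C`. Each way closes a ring of five atoms that holds N1, and in the same step C3-N1 drops to a single bond, and C5-C6 drops to a single bond. Inside each pair the same bonds form and the name differs, with the methyl group on the alkene as reference: path 3 is endo and path 4 exo, path 1 is endo and path 2 exo.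

How far have the two new bonds of each path come at its transition state? How high is each barrier? Does one connection or one name stand apart in those barriers? And do the products of the four paths differ in energy?

Start with the new bonds. The bond orders are of Wiberg's kind, in the IAO basis, at B3LYP-D3(BJ)/def2-SVP. Taking the paths in turn, C3-C5 has covered 22% of the way to its product bond order at the transition state of path 3, and C7-C6 has covered 30% of the way to its product bond order. The same structure has a synchronicity of 0.84 at the transition state of path 3. Path 2 joins the other pairs of atoms: C3-C6 has covered 24% of the way to its product bond order at the transition state of path 2, and C7-C5 has covered 31% of the way to its product bond order. Its saddle point comes with a synchronicity of 0.88 at the transition state of path 2. Path 4 makes the bonds of path 3 under the other name: C3-C5 has covered 22% of the way to its product bond order at the transition state of path 4, and C7-C6 has covered 33% of the way to its product bond order. Its saddle point comes with a synchronicity of 0.81 at the transition state of path 4. Path 1 makes the bonds of path 2 under the other name: C3-C6 has covered 26% of the way to its product bond order at the transition state of path 1, and C7-C5 has covered 31% of the way to its product bond order. This structure has a synchronicity of 0.93 at the transition state of path 1. Read on the scale of the calculation, at the transition state of path 1, C7-C5 and C3-C6 are about equally far along.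

Now the heights of these four saddle points. For the energies, unless the sentence names something else, read every energy as electronic energy at ωB97M-V/def2-TZVP on geometries from B3LYP-D3(BJ)/def2-SVP in the gas phase and every barrier as measured from the separated molecules. Path 3 has a -1.4 kcal/mol barrier in electronic energy above the separated molecules at ωB97M-V/def2-TZVP//B3LYP-D3(BJ)/def2-SVP in the gas phase on path 3. Path 2 has a -1.1 kcal/mol barrier in electronic energy above the separated molecules at ωB97M-V/def2-TZVP//B3LYP-D3(BJ)/def2-SVP in the gas phase on path 2. Path 4 shows a -1.1 kcal/mol barrier in electronic energy above the separated molecules at ωB97M-V/def2-TZVP//B3LYP-D3(BJ)/def2-SVP in the gas phase on path 4. Path 1 comes to a -0.2 kcal/mol barrier in electronic energy above the separated molecules at ωB97M-V/def2-TZVP//B3LYP-D3(BJ)/def2-SVP in the gas phase on path 1.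

Path 3 and path 4 make the same pair of bonds, and for these two, the barrier in electronic energy above the separated molecules at ωB97M-V/def2-TZVP//B3LYP-D3(BJ)/def2-SVP in the gas phase of path 4 and that of path 3 lie 0.3 kcal/mol apart, which counts as about the same. Path 3 and path 4 lie too close to name a winner. Across the two connections, the barrier in electronic energy above the separated molecules at ωB97M-V/def2-TZVP//B3LYP-D3(BJ)/def2-SVP in the gas phase on path 2, -1.1 kcal/mol, and that on path 3, -1.4 kcal/mol, are about the same. Within the other connection, the barrier in electronic energy above the separated molecules at ωB97M-V/def2-TZVP//B3LYP-D3(BJ)/def2-SVP in the gas phase on path 1, -0.2 kcal/mol, and that on path 2, -1.1 kcal/mol, are about the same. Path 1 and path 3 are both endo, on different connections: from path 1 to path 3 the barrier in electronic energy above the separated molecules at ωB97M-V/def2-TZVP//B3LYP-D3(BJ)/def2-SVP in the gas phase goes down by 1.2 kcal/mol, from -0.2 kcal/mol to -1.4 kcal/mol. The whole series spans a range of 1.2 kcal/mol between the lowest and the highest value of the barrier in electronic energy above the separated molecules at ωB97M-V/def2-TZVP//B3LYP-D3(BJ)/def2-SVP in the gas phase in the series.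

What do the forming bonds show when the paths are set side by side? On average the two forming bonds stand at 26% of their change in bond order at the transition state of path 3, and on average the two forming bonds stand at 28% of their change in bond order at the transition state of path 2. For the remaining two, on average the two forming bonds stand at 28% of their change in bond order at the transition state of path 4, and on average the two forming bonds stand at 29% of their change in bond order at the transition state of path 1. As to the place of the saddle point on the path, the transition state is early in all four paths.

The products remain: each path closes its own isomer of the ring. In rising order of the reaction energy in electronic energy between the separate, relaxed molecules of the two sides at ωB97M-V/def2-TZVP//B3LYP-D3(BJ)/def2-SVP in the gas phase: path 2, -71.1 kcal/mol, and path 3, -70.8 kcal/mol, about the same; path 1, -68.4 kcal/mol, and path 4, -68.1 kcal/mol, about the same.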